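At the saddle point of `C[C:4](=[O:6])[O:8][C@:5](C)(c1ccc([N+](=O)[O-])cc1)[CH3:1]>>C[C:4]([OH:6])=[O:8].C[C:5](c1ccc([N+](=O)[O-])cc1)=[CH2:1]`, the reacting atoms C1, C5, O8, C4, O6 and H1 form a ring of six atoms. Walk round it on the drawing. On the left, H1 sits on C1, a methyl carbon attached to C5. C5 also carries a second methyl group, the benzene ring with the nitro group, and O8, the single-bonded oxygen of the ester group. O8 leads on to C4, and O6 is the doubly bonded oxygen on C4. On the right stand the acid, with the former H1 on O6, and the alkene, with C1 and C5 joined by a double bond. Reading the two sides against each other: H1-O6 forms, H1-C1 breaks and C5-O8 breaks. C1-C5 rises to a double bond, O8-C4 rises to a double bond, and C4-O6 drops to a single bond.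

As drawn, from left to right, this step is an ester pyrolysis (syn elimination of an acid from a carboxylic or carbonic ester).

The saddle point and the minima on both sides were optimised at B3LYP-D3(BJ)/def2-SVP. Every other level in these notes is a single point on those geometries. Open questions for me: how high does the saddle point stand above the ester, where do the two products end up, and how far apart do the numbers come out from one level to another?

Convention for these notes: unless the sentence names something else, read every energy as electronic energy at B3LYP-D3(BJ)/def2-SVP in the gas phase and every barrier as measured from the reactant at its lowest located minimum.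

Start with the level of the geometries. The calculation gives a barrier of 39.6 kcal/mol in electronic energy above the reactant at its lowest located minimum at B3LYP-D3(BJ)/def2-SVP in the gas phase. For the step as a whole, the two sides are separated by a 17.6 kcal/mol reaction energy in electronic energy between the separate, relaxed molecules of the two sides at B3LYP-D3(BJ)/def2-SVP in the gas phase.

Next, the single points at M06-2X/def2-TZVP. Here the saddle point comes out with a barrier of 48.6 kcal/mol in electronic energy above the reactant at its lowest located minimum at M06-2X/def2-TZVP//B3LYP-D3(BJ)/def2-SVP in the gas phase. The two sides of the step stand apart by a 15.8 kcal/mol reaction energy in electronic energy between the separate, relaxed molecules of the two sides at M06-2X/def2-TZVP//B3LYP-D3(BJ)/def2-SVP in the gas phase. Which way does the barrier shift, and by how much? Going from B3LYP-D3(BJ)/def2-SVP to M06-2X/def2-TZVP//B3LYP-D3(BJ)/def2-SVP, in electronic energy in the gas phase, raises the barrier, counted from the reactant at its lowest located minimum, by 9.0 kcal/mol.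

Now the other functional on the list, ωB97X-D/def2-TZVP, on the same geometries. The ester faces a barrier of 44.6 kcal/mol in electronic energy above the reactant at its lowest located minimum at ωB97X-D/def2-TZVP//B3LYP-D3(BJ)/def2-SVP in the gas phase. Between the two sides there is a 14.9 kcal/mol reaction energy in electronic energy between the separate, relaxed molecules of the two sides at ωB97X-D/def2-TZVP//B3LYP-D3(BJ)/def2-SVP in the gas phase. Same question for this pair of levels. Going from B3LYP-D3(BJ)/def2-SVP to ωB97X-D/def2-TZVP//B3LYP-D3(BJ)/def2-SVP, in electronic energy in the gas phase, raises the barrier, counted from the reactant at its lowest located minimum, by 5.0 kcal/mol.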